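`CC(=O)N[c:4]1o[cH:9][cH:7][cH:1]1.COC(=O)[CH:3]=[O:5]`

Let us begin with what sits on the reacting atoms. C4 carries the acetamido nitrogen and the ring oxygen, and it is joined to C1. C9 carries a hydrogen and the same ring oxygen, and it is joined to C7. On the other partner, C3 carries the ester group and a hydrogen, and it is double bonded to O5. On the board we draw `CC(=O)N[c:4]1o[cH:9][cH:7][cH:1]1.COC(=O)[CH:3]=[O:5]>>COC(=O)[C@@H:3]1[C@@H:9]2O[C@@:4](NC(C)=O)([CH:1]=[CH:7]2)[O:5]1`.

The step drawn here, read from left to right, is a hetero-Diels-Alder reaction of a diene with a heterodienophile.

C9-C3 and C4-O5 are the new bonds. C3-O5 drops to a single bond, C7-C1 rises to a double bond, and C9-C7 and C1-C4 drop to single bonds.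

How high should the climb be? From the structures alone, the forecaster reasoned that the acetamido nitrogen would push electron density into the furan. It reasoned that the ester group would leave C3 strongly electrophilic. With partners this well matched, the barrier should sit below that of an unactivated furan. The forecaster also thought that a carbonyl pi bond would be a weaker dienophile than an alkene, and that giving up the furan ring would cost something. For the reaction energy, it reasoned that two new sigma bonds would replace a carbon-oxygen pi bond and the stabilisation of the furan. It expected the lost conjugation between the amide and the ring to count against the adduct, and it expected a step that runs downhill.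

Before any number, we agree on one convention: unless something else is named, an energy here is an electronic energy at ωB97M-V/def2-TZVP on geometries from B3LYP-D3(BJ)/def2-SVP in the gas phase and a barrier is counted from the separated molecules. Starting from the bare electronic energy, the calculation gives a 10.6 kcal/mol barrier above the separated molecules, in electronic energy at ωB97M-V/def2-TZVP//B3LYP-D3(BJ)/def2-SVP in the gas phase.

The blind forecast of 15.0 kcal/mol for the barrier in electronic energy above the separated molecules at ωB97M-V/def2-TZVP//B3LYP-D3(BJ)/def2-SVP in the gas phase lies 4.4 kcal/mol over the calculated value.

With zero-point energy in place, we write down a 12.2 kcal/mol barrier above the separated molecules, in electronic energy with zero-point energy at ωB97M-V/def2-TZVP//B3LYP-D3(BJ)/def2-SVP in the gas phase. The enthalpy of activation is the heat content of the saddle point minus that of the starting molecules, with zero-point and thermal terms included. For that quantity we have an 11.4 kcal/mol barrier above the separated molecules, in enthalpy at ωB97M-V/def2-TZVP//B3LYP-D3(BJ)/def2-SVP in the gas phase. Turning to free energy, we take the harmonic treatment and find a 26.0 kcal/mol barrier above the separated molecules, in free energy (harmonic, 1 atm) at ωB97M-V/def2-TZVP//B3LYP-D3(BJ)/def2-SVP in the gas phase. Treating the low modes after Grimme, we reach a 26.7 kcal/mol barrier above the separated molecules, in free energy (low modes after Grimme, 1 atm) at ωB97M-V/def2-TZVP//B3LYP-D3(BJ)/def2-SVP in the gas phase. Changing the standard state brings us to a 24.8 kcal/mol barrier above the separated molecules, in free energy (low modes after Grimme, 1 M) at ωB97M-V/def2-TZVP//B3LYP-D3(BJ)/def2-SVP in the gas phase. The harmonic treatment at that standard state stands at a 24.1 kcal/mol barrier above the separated molecules, in free energy (harmonic, 1 M) at ωB97M-V/def2-TZVP//B3LYP-D3(BJ)/def2-SVP in the gas phase.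

Up to now every count has started at the separated molecules. The other zero is the complex of the two partners, the minimum at the reactant end of the path. From that complex we count a 20.9 kcal/mol barrier above the complex of the two partners, in electronic energy at ωB97M-V/def2-TZVP//B3LYP-D3(BJ)/def2-SVP in the gas phase. The same zero in free energy with Grimme's low modes shows a 23.5 kcal/mol barrier above the complex of the two partners, in free energy (low modes after Grimme, 1 M) at ωB97M-V/def2-TZVP//B3LYP-D3(BJ)/def2-SVP in the gas phase.

Now, where does the step lead? The two sides show a reaction energy that comes to -7.4 kcal/mol between the separate, relaxed molecules of the two sides, in electronic energy at ωB97M-V/def2-TZVP//B3LYP-D3(BJ)/def2-SVP in the gas phase.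

The blind forecast of -10.0 kcal/mol for the reaction energy in electronic energy between the separate, relaxed molecules of the two sides at ωB97M-V/def2-TZVP//B3LYP-D3(BJ)/def2-SVP in the gas phase lies 2.6 kcal/mol under the calculated value.

The two minima show a reaction energy that comes to 2.9 kcal/mol between the minima at the two ends of the path, in electronic energy at ωB97M-V/def2-TZVP//B3LYP-D3(BJ)/def2-SVP in the gas phase. The same minima also show a reaction energy that comes to 12.2 kcal/mol between the minima at the two ends of the path, in electronic energy at B3LYP-D3(BJ)/def2-SVP in the gas phase.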